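Read the reactant `C/[CH:7]=[C:6](\N)[C:2](=O)[C@H:3](C)N` as drawn. C2 is a ketone carbon. On one side it is bonded to C3, a carbon that bears a methyl group, an amino group and a hydrogen. On the other side it is bonded to C6, which bears an amino group and is doubly bonded to C7. C7 bears a methyl group and a hydrogen. The product `C[CH:7]1[C:2](=O)[C:6]1(N)[CH:3](C)N` keeps the carbon-oxygen double bond, now inside a three-membered ring made of C2, C6 and C7, and C3 with its groups hangs on C6.

Set the two drawings side by side and the changes are plain. C3-C2 breaks. C3-C6 forms. C2-C7 forms, which makes the small ring. C6-C7 drops to a single bond. The four reacting carbons make up a ring of four atoms at the transition state.

What would one expect from the structures alone? The forecaster reasoned, mistakenly, that the amino group on C6 feeds electron density through the alkene into the carbonyl group (the two groups are cross-conjugated, and the amino group donates to C7 instead), and that this supposed stabilisation would be lost in the product. It reasoned that the product would also pay for a three-membered ring with a carbonyl group in it. The forecaster concluded that the product should lie above the reactant, so the transition state should be late and the barrier that of an unassisted thermal rearrangement. The forecaster pictured C3 bridging between C2 and C6 with both partial bonds long. It reasoned that, because of the late character, the new bond to C6 should be the shorter one and should be further along than the old bond to C2.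

Now the geometry of the saddle point. The calculation gives C3-C6 at 2.39 Å and C2-C7 at 1.58 Å and C3-C2 at 1.86 Å at the transition state. On the forming bond of the migrating carbon: the forecast of 2.05 Å for C3-C6 was 0.34 Å too short. On the breaking bond: the forecast of 2.15 Å for C3-C2 was 0.29 Å too long.

Lengths alone do not say how far a bond has changed, so bond orders are the next thing to ask for. A word on definitions: charges are IAO charges and bond orders are Wiberg bond orders in the IAO basis, at B3LYP-D3(BJ)/def2-SVP on the data set's geometries. For the ring closure the calculation finds that C2-C7 has made 83% of its change in bond order at the transition state. For the two bonds of C3 it finds that C3-C2 has made 46% of its change in bond order, and C3-C6 has made 17% of its change in bond order. On the two forming bonds: at the transition state, C2-C7 is further along than C3-C6. On the two bonds of C3: the blind forecast that C3-C6 would be further along than C3-C2 at the transition state is one that the numbers lean against: they put C3-C2 ahead, though not by enough on every measure for a firm call. The former double bond shows a C6-C7 bond order of 0.99 at the transition state. The calculation also gives a synchronicity of 0.65 at the transition state, and the saddle point is central.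

How high is the climb? A note on conventions: unless something else is named, an energy here is an electronic energy at B3LYP-D3/TZVP in the gas phase, and a barrier is counted from the reactant as the data set optimised it on its own. The RGD1 data set reports no path followed from this saddle point at a DFT level; it assigned the saddle point to this reaction with a trained classifier; the energies, at B3LYP-D3/TZVP, are the set's own, and the bond orders and charges are ours, at B3LYP-D3(BJ)/def2-SVP on the set's geometries. The calculation gives a barrier of 74.2 kcal/mol in electronic energy at B3LYP-D3/TZVP in the gas phase (above the reactant as the data set optimised it on its own). On that number: the blind forecast of 55.0 kcal/mol for the barrier in electronic energy at B3LYP-D3/TZVP in the gas phase (above the reactant as the data set optimised it on its own) was 19.2 kcal/mol too low. For the two sides the calculation gives a reaction energy of 27.1 kcal/mol in electronic energy at B3LYP-D3/TZVP in the gas phase (between the molecules of the two sides, each as the data set optimised it on its own). For the way back it gives a 47.1 kcal/mol reverse barrier in electronic energy at B3LYP-D3/TZVP in the gas phase (above the product as the data set optimised it on its own).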